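`[H]/[N:6]=[CH:7]\NC.N[NH:3][CH3:4]`

H3-C7 and H4-N6 have to form, and N3-H3 and C4-H4 have to break. The scheme is `[H]/[N:6]=[CH:7]\NC.N[NH:3][CH3:4]>>N[N:3]=[CH2:4].CN[CH2:7][NH2:6]`. As a synthetic chemist I read this as a transfer of two hydrogens from one molecule to the other. In `[H]/[N:6]=[CH:7]\NC`, N6 carries a double bond to C7, and C7 also bears the methylamino group. In `[CH3:4][NH:3]N`, N3 carries H3, an amino group and the methyl carbon C4, and H4 is one of the hydrogens on C4. H3 goes from N3 to C7, and H4 goes from C4 to N6. The two hydrogens leave neighbouring atoms and land on neighbouring atoms. C4-N3 rises to a double bond, and C7-N6 drops to a single bond. One product, `[CH2:4]=[N:3]N`, keeps the amino group on N3. The other, `CN[CH2:7][NH2:6]`, has C7 as a carbon with two hydrogens between two nitrogens. So `[H]/N=C\NC` takes up two hydrogens and `CNN` gives up two, and the two molecules stay separate on the right of the scheme.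

At the transition state the reacting atoms N3, H3, C7, N6, H4 and C4 make up a ring of six atoms. In the calculation, the path runs in one stage.

First the ground rules for what comes next. Unless something else is named, an energy here is an electronic energy at B3LYP-D3(BJ)/def2-SVP in the gas phase, and a barrier is counted from the complex of the two partners. The bond orders are of Wiberg's kind, in the IAO basis and the charges are IAO charges.

Where do H3 and H4 stand on the climb? At 23% of the stretch of the path in which the bonds change the electronic energy at B3LYP-D3(BJ)/def2-SVP in the gas phase is 40.5 kcal/mol above the complex of the two partners, with H3-C7 at 1.72 Å (bond order 0.09), H4-N6 at 1.59 Å (0.14), N3-H3 at 1.04 Å (0.83), C4-H4 at 1.12 Å (0.80).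

Where does the transition state lie? The transition state lies at 46% of the stretch of the path in which the bonds change. Judged by how far the bond changes have come, the transition state is central.

Of the two new bonds, H3-C7 and H4-N6, which has come further at that saddle point? H4-N6 is further along than H3-C7 at the transition state. And of the two old bonds, N3-H3 and C4-H4, which has come further? At the transition state, C4-H4 is further along than N3-H3.

How high is the transition state? The calculation gives a 58.6 kcal/mol barrier in electronic energy above the complex of the two partners at B3LYP-D3(BJ)/def2-SVP in the gas phase. Beside it stands a 66.4 kcal/mol barrier in electronic energy above the complex of the two partners at ωB97M-V/def2-TZVP//B3LYP-D3(BJ)/def2-SVP in the gas phase.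

Back to H3 and H4, this time beyond the transition state, with C7 and N6 as the atoms to watch. At 73% of the stretch of the path in which the bonds change the electronic energy at B3LYP-D3(BJ)/def2-SVP in the gas phase is 36.5 kcal/mol above the complex of the two partners, with H3-C7 at 1.10 Å (bond order 0.80), H4-N6 at 1.03 Å (0.84), N3-H3 at 1.61 Å (0.13), C4-H4 at 1.75 Å (0.09). At 73% of that stretch the path is not yet at its end: the energy there lies 26.8 kcal/mol above the minimum at the product end of the path. The calculation finds a 9.7 kcal/mol reaction energy in electronic energy between the minima at the two ends of the path at B3LYP-D3(BJ)/def2-SVP in the gas phase.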